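`[CH:7]#[N+:8][O-:9].CO/[CH:6]=[CH:1]/[N+](=O)[O-]`

What does this step make, bond by bond, and what does its energy come to once the molecules on each side are counted?

Start from the ring of five atoms in which the bonds change, C7, N8, O9, C1 and C6, and from the reaction as drawn: `[CH:7]#[N+:8][O-:9].CO/[CH:6]=[CH:1]/[N+](=O)[O-]>>CO[C@@H:6]1[CH:7]=[N:8][O:9][C@H:1]1[N+](=O)[O-]`. As drawn, from left to right, this step is a 1,3-dipolar cycloaddition of a nitrile oxide to an alkene.

The left side holds two separate molecules. The first, `[CH:7]#[N+:8][O-:9]`, is a chain of three heavy atoms: C7 has a triple bond to N8, N8 bears a formal positive charge, and O9 bears a formal negative charge. The second, `CO/[CH:6]=[CH:1]/[N+](=O)[O-]`, is an alkene with its double bond between C6 and C1; C6 carries a methoxy group, C1 carries a nitro group, and the two groups are drawn trans across that double bond. The right side holds one cyclic molecule, `CO[C@@H]1C=NO[C@H]1[N+](=O)[O-]`.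

Two bonds are new on the product side: C7-C6 forms and O9-C1 forms. These pair C7 with the carbon bearing the methoxy group, and O9 with the carbon bearing the nitro group. No bond breaks outright as drawn. C6-C1 drops to a single bond, and C7-N8 drops from a triple to a double bond. N8 and O9 carry no formal charge on the product side, and C6 and C1 are drawn there as stereocentres.

The geometries, the harmonic frequencies and the energies all come from one level, B3LYP-D3(BJ)/def2-SVP in the gas phase; each reaction energy is the difference between the separate, relaxed molecules of the two sides: what the product side has, less what the reactant side has; throughout this class two molecules become one; free energies are for ideal gases at 298.15 K, each species at 1 atm. The correction of this step is +15.4 kcal/mol: its reaction energy is -33.3 kcal/mol in electronic energy and -17.9 kcal/mol in free energy. By itself the entropy term is +12.7 kcal/mol: of two molecules' translation and rotation only one molecule's is left in the product; zero-point energy and thermal enthalpy make up the other +2.7 kcal/mol of the correction. Leaving the class aside and counting all 22,021 computed steps in which two molecules become one, none larger than 28 non-hydrogen atoms, the correction has a median of +18.1 kcal/mol, and four in five lie between +16.1 kcal/mol and +19.7 kcal/mol; so a step of no known class is estimated by its electronic reaction energy plus 18.1 kcal/mol, with 2.0 kcal/mol as the margin. That margin comes from the classes counted, most of them cycloadditions, and does not hold for every class: many steps that join two molecules add only about 15 kcal/mol. Among 1,539 counted steps of this class the median correction is +17.3 kcal/mol; +15.4 kcal/mol to +18.5 kcal/mol holds four in five; this step's own correction lies at the lower end of that range. The class's rule gives a further step's reaction energy in free energy as its electronic reaction energy plus 17.3 kcal/mol, give or take 1.9 kcal/mol (how far that range reaches from its median); such a margin covers the correction alone and says nothing of how accurate either reaction energy is. Worked on this step, the rule by the count of molecules gives -15.2 kcal/mol; computed: -17.9 kcal/mol; 2.7 kcal/mol apart, outside the count's margin of 2.0 kcal/mol. By the class's median, -33.3 kcal/mol plus 17.3 kcal/mol, the estimate for this step is -16.0 kcal/mol: a gap of 1.9 kcal/mol to the computed -17.9 kcal/mol, inside the class's margin of 1.9 kcal/mol; on this step the class's rule is the closer of the two. B3LYP-D3(BJ)/def2-SVP puts this step's electronic reaction energy too high: on the same geometries ωB97M-V/def2-TZVP gives -41.9 kcal/mol.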